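In `COC(=O)[C:4]1=[C:9](c2ccc(Br)cc2)[N:1](C)[C:7](=[O:5])[C:2]1=[O:10]` a five-membered ring holds N1, C7, C2, C4 and C9. N1 carries a methyl group, C9 a bromophenyl group and C4 a methyl ester group. C7 and C2 are neighbouring carbonyl carbons, with O5 on C7 and O10 on C2, and C4-C9 is drawn as the ring's carbon-carbon double bond. The step as drawn is `COC(=O)[C:4]1=[C:9](c2ccc(Br)cc2)[N:1](C)[C:7](=[O:5])[C:2]1=[O:10]>>COC(=O)[C:4](/[C:9](c1ccc(Br)cc1)=[N:1]/C)=[C:2]=[O:10].[C-:7]#[O+:5]`. The step drawn here, read from left to right, is a loss of carbon monoxide from a pyrrole-2,3-dione to an imidoylketene. Two bonds break, N1-C7 and C7-C2. C7 departs with O5 as carbon monoxide. N1-C9 rises to a double bond, C2-C4 rises to a double bond, and C4-C9 drops to a single bond.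

The forecaster reasoned that the bond between the two carbonyl carbons would be weak and polarised. It reasoned that N1 was well prepared to become an imine nitrogen. The ester group on C4 should stabilise the developing ketene. The forecaster argued that two single bonds would have to break before the carbon-oxygen triple bond could repay them. That balance should fix the height of the barrier. For the whole step, the forecaster weighed the amide bond and the bond between the carbonyl carbons against the triple bond and the new ketene and imine bonds. It expected the products to lie above the reactant on the electronic surface.

What follows is electronic energy at ωB97M-V/def2-TZVP on geometries from B3LYP-D3(BJ)/def2-SVP in the gas phase wherever nothing else is named, with each barrier counted from the reactant at its lowest located minimum. The calculation gives a 42.5 kcal/mol barrier in electronic energy above the reactant at its lowest located minimum at ωB97M-V/def2-TZVP//B3LYP-D3(BJ)/def2-SVP in the gas phase. On the height of this climb, the blind forecast of 38.0 kcal/mol for the barrier in electronic energy above the reactant at its lowest located minimum at ωB97M-V/def2-TZVP//B3LYP-D3(BJ)/def2-SVP in the gas phase was 4.5 kcal/mol too low.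

Other levels of theory come next. The barrier in electronic energy above the reactant at its lowest located minimum in the gas phase, always with the saddle point and the minima on both sides as optimised at B3LYP-D3(BJ)/def2-SVP, comes to 45.7 kcal/mol at B3LYP-D3(BJ)/def2-SVP, 43.8 kcal/mol at B3LYP/6-31G(d), 40.5 kcal/mol at B3LYP-D3(BJ)/def2-TZVP, 42.6 kcal/mol at M06-2X/def2-TZVP and 42.5 kcal/mol at ωB97M-V/def2-TZVP. Taken from the geometry's own level, going from B3LYP-D3(BJ)/def2-SVP to B3LYP/6-31G(d)//B3LYP-D3(BJ)/def2-SVP, in electronic energy in the gas phase, lowers the barrier, counted from the reactant at its lowest located minimum, by 1.9 kcal/mol. Likewise, going from B3LYP-D3(BJ)/def2-SVP to B3LYP-D3(BJ)/def2-TZVP//B3LYP-D3(BJ)/def2-SVP, in electronic energy in the gas phase, lowers the barrier, counted from the reactant at its lowest located minimum, by 5.2 kcal/mol, and going from B3LYP-D3(BJ)/def2-SVP to M06-2X/def2-TZVP//B3LYP-D3(BJ)/def2-SVP, in electronic energy in the gas phase, lowers the barrier, counted from the reactant at its lowest located minimum, by 3.1 kcal/mol.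

Solvent models come last. Going from the gas phase to a conductor-like polarizable continuum model of toluene at B3LYP-D3(BJ)/def2-SVP, in electronic energy, raises the barrier, counted from the reactant at its lowest located minimum, by 2.9 kcal/mol, and going from the gas phase to the SMD (solvation model based on density) continuum model of toluene at B3LYP-D3(BJ)/def2-SVP, in electronic energy, raises the barrier, counted from the reactant at its lowest located minimum, by 4.5 kcal/mol. Going from the gas phase to a conductor-like polarizable continuum model of acetonitrile at B3LYP-D3(BJ)/def2-SVP, in electronic energy, raises the barrier, counted from the reactant at its lowest located minimum, by 5.4 kcal/mol, and going from the gas phase to the SMD (solvation model based on density) continuum model of acetonitrile at B3LYP-D3(BJ)/def2-SVP, in electronic energy, raises the barrier, counted from the reactant at its lowest located minimum, by 7.0 kcal/mol.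

What remains is where the step leads. The path ends with a reaction energy in electronic energy between the minima at the two ends of the path at ωB97M-V/def2-TZVP//B3LYP-D3(BJ)/def2-SVP in the gas phase that comes to 26.3 kcal/mol. The geometry's own level gives a reaction energy in electronic energy between the minima at the two ends of the path at B3LYP-D3(BJ)/def2-SVP in the gas phase that comes to 36.1 kcal/mol. Separation of the products gives a reaction energy in electronic energy between the separate, relaxed molecules of the two sides at ωB97M-V/def2-TZVP//B3LYP-D3(BJ)/def2-SVP in the gas phase that comes to 28.8 kcal/mol. The blind forecast of 8.0 kcal/mol for the reaction energy in electronic energy between the separate, relaxed molecules of the two sides at ωB97M-V/def2-TZVP//B3LYP-D3(BJ)/def2-SVP in the gas phase was 20.8 kcal/mol too low.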